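How far has each of the two new bonds come when this ring-closing step crosses its saddle point? Start with the drawing: `CC(=O)[C:9]#[N+:5][O-:4].CC(C)N(C)[C:1]#[N:8]>>CC(=O)[c:9]1[n:5][o:4][c:1](N(C)C(C)C)[n:8]1`. As drawn, from left to right, this step is a 1,3-dipolar cycloaddition of a nitrile oxide to a nitrile. Partner A is `CC(=O)[C:9]#[N+:5][O-:4]`, which bears O4, N5 and C9, and partner B is `CC(C)N(C)[C:1]#[N:8]`, which bears C1 and N8.

What can you read off the structures? In partner A, N5 stands between C9 and O4, and C9 carries the acetyl group. As drawn, N5 has a formal positive charge and O4 a formal negative one; in the product ring both are neutral. In partner B, C1 and N8 are the two ends of the cyano group, and C1 carries a nitrogen with a methyl and an isopropyl group. Two bonds form, C9-N8 and O4-C1, and they close a five-membered ring.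

That leaves open questions. Does the path run in one go, or through an intermediate? And what does the climb cost? Take the path now: along the path the bonds change in one stage.

Now look at the saddle point itself. The optimised structure shows lengths of 1.99 Å for C9-N8 and 2.49 Å for O4-C1 at the transition state, along with a single imaginary frequency of 373i cm-1. In the finished ring you then find C9-N8 measuring 1.37 Å at the product end of the path and O4-C1 measuring 1.35 Å.

How far has each bond changed? Charges are IAO charges and bond orders are Wiberg bond orders in the IAO basis, at B3LYP-D3(BJ)/def2-SVP. At the saddle point, the bond order of C9-N8 at the transition state, 0.33, is larger than that of O4-C1, 0.14. C9-N8 stands at 27% of its change in bond order at the transition state, and O4-C1 stands at 13% of its change in bond order. Along the path O4-C1 lags behind C9-N8. The two forming bonds have made 20% of their change in bond order on average at the transition state, and this is an early transition state.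

And the bonds the partners bring with them? At that same point the calculation has a C9-N5 bond order of 2.04 at the transition state, an N8-C1 bond order of 2.45 and an N5-O4 bond order of 1.41.

Now for the energies. What follows is electronic energy at ωB97M-V/def2-TZVP on geometries from B3LYP-D3(BJ)/def2-SVP in the gas phase wherever nothing else is named, with each barrier counted from the separated molecules. What does it cost to bend each partner into shape? The electronic distortion energy of partner B at B3LYP-D3(BJ)/def2-SVP in the gas phase, 3.0 kcal/mol, is smaller than that of partner A, 18.5 kcal/mol. Set against this cost, you have an electronic interaction energy of -16.0 kcal/mol between the two distorted partners at the transition state at B3LYP-D3(BJ)/def2-SVP in the gas phase.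

How high is the barrier, then? The calculation gives a barrier in electronic energy above the separated molecules at ωB97M-V/def2-TZVP//B3LYP-D3(BJ)/def2-SVP in the gas phase that comes to 10.3 kcal/mol.

Where does the step end? It ends at a reaction energy of -67.9 kcal/mol in electronic energy between the separate, relaxed molecules of the two sides at ωB97M-V/def2-TZVP//B3LYP-D3(BJ)/def2-SVP in the gas phase.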